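`CC(C)(C)[C:5]1=[CH:9][C@:7]2(C)[N:10]=[N:2][C@H:1]1[N:4]=[N:3]2`

Note to self, read the groups off the drawing. C1 carries a hydrogen and is bonded to C5, which bears the tert-butyl group; C7 carries a methyl group and is bonded to C9, which bears a hydrogen. The step as drawn: `CC(C)(C)[C:5]1=[CH:9][C@:7]2(C)[N:10]=[N:2][C@H:1]1[N:4]=[N:3]2>>CC(C)(C)[c:5]1[cH:1][n:2][n:10][c:7](C)[cH:9]1.[N:4]#[N:3]`.

The step drawn here, read from left to right, is a retro-Diels-Alder loss of dinitrogen from the bicyclic adduct of an azine and an alkyne.

The reactant is a bicycle with C1 and C7 as bridgeheads, joined by three two-atom bridges: C5 and C9 with a carbon-carbon double bond between them, N2 and N10 with a nitrogen-nitrogen double bond, and N3 and N4 with another. Two bonds break, C7-N3 and C1-N4, and no bond on the product side joins two atoms that were unbonded in the adduct. N3 and N4 leave as dinitrogen; N3-N4 is drawn double in the adduct and triple in that product. The other product is a pyridazine, a six-membered ring of four carbons and two adjacent nitrogens. C1 and C7 each have four neighbours in the adduct and three in this ring. C1-N2, C7-N10, C7-C9 and C1-C5 are single in the adduct and N2-N10 is double; the product drawing writes each of these in delocalised notation.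

The comparison is of electronic energies in the gas phase; a reaction energy is the difference between the separate, relaxed molecules of the two sides; one set of geometries, optimised at B3LYP-D3(BJ)/def2-SVP, serves both levels.

This step's reaction energy is -57.7 kcal/mol at B3LYP-D3(BJ)/def2-SVP and -61.9 kcal/mol at B3LYP-D3(BJ)/def2-TZVP; that is a shift of -4.2 kcal/mol.

Within the class, over 44 counted steps, shifts run from -4.5 kcal/mol to -4.0 kcal/mol in eight cases of ten, with a median of -4.2 kcal/mol; among those counted, this step lies inside that span.

Given a further step of the class, take 4.2 kcal/mol off its reaction energy at B3LYP-D3(BJ)/def2-SVP to estimate the one at B3LYP-D3(BJ)/def2-TZVP, allowing 0.3 kcal/mol (how far that span reaches from its median); the margin is on the shift between the two levels alone, not on how accurate either level is.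

Worked on this step, -57.7 kcal/mol less 4.2 kcal/mol makes -61.9 kcal/mol: the value at B3LYP-D3(BJ)/def2-TZVP, to the tenth.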